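Start from the groups on the reacting atoms, as drawn in `C[Si:8](C)(C)[N:6](c1ccc(C#N)cc1)[CH:5]=[O:7]>>C[Si:8](C)(C)[O:7]/[CH:5]=[N:6]/c1ccc(C#N)cc1`: N6 carries a trimethylsilyl group and a para-cyanophenyl ring, and C5 carries one hydrogen and a double bond to O7. The step drawn here, read from left to right, is a 1,3-shift of a silyl group from nitrogen to oxygen. The left-hand molecule is a formamide. N6 has three substituents, namely Si8, C5 and one ring carbon of the aryl group, and it bears no hydrogen. Si8 has four bonds: three to methyl groups and one to N6. C5 is the formyl carbon, bonded to N6, O7 and its hydrogen. O7 is bonded to C5 alone. The cyano group stands on the benzene ring, para to N6. Neither side of the drawing has a formal charge. Both sides hold the same atoms, so the two molecules are isomers, and the drawing has no second reagent. Four bonds change, all among Si8, N6, C5 and O7. Si8-N6 breaks. Si8-O7 forms. N6-C5 rises to a double bond. C5-O7 drops to a single bond. The three methyl groups on Si8, the hydrogen on C5, the benzene ring and the cyano group are drawn unchanged on both sides. The right-hand molecule is a silyl imidate, and what is new in it is the Si8-O7 link and the N6-C5 double bond. O7 now bears Si8 and C5, and N6 now bears C5 and the aryl ring, with O7 and the ring drawn trans across N6-C5. Both barriers count from the reactant at its lowest located minimum, at B3LYP-D3(BJ)/def2-SVP in the gas phase, with geometries and harmonic frequencies of that level; in this class one molecule passes through the saddle point. Added here is the change in zero-point energy, the energy that a molecule's vibrations keep even at absolute zero. The barrier goes from 19.6 kcal/mol in electronic energy to 19.2 kcal/mol with zero-point energy: by -0.4 kcal/mol. Over 104 counted reactions of the class: a median of -0.5 kcal/mol, -0.8 kcal/mol to -0.3 kcal/mol for four in five. For a further reaction of the class: its electronic barrier less 0.5 kcal/mol, margin 0.3 kcal/mol: enough in at least four of five counted reactions. For this reaction the median correction gives 19.1 kcal/mol, the computed barrier 19.2 kcal/mol: a gap of 0.1 kcal/mol, inside the margin.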